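Let us put the step on the board: `C=CC[N+:8](=[CH2:5])[O-:4].CN(C)/[CH:3]=[CH:9]/C#N>>C=CC[N:8]1[CH2:5][C@H:3](N(C)C)[C@@H:9](C#N)[O:4]1`.

Two new bonds have to be made, C5-C3 and O4-C9. C5 is the methylene carbon of `C=CC[N+:8](=[CH2:5])[O-:4]`, O4 is its oxygen, and N8 between them carries the allyl group. In `CN(C)/[CH:3]=[CH:9]/C#N`, C3 carries the dimethylamino group and C9 carries the cyano group. What the drawing gives up is double-bond character: C5-N8 drops to a single bond, and C3-C9 drops to a single bond. N8, C5, C3, C9 and O4 then make up the ring of five atoms in `C=CCN1C[C@H](N(C)C)[C@@H](C#N)O1`.

As drawn, from left to right, this step is a 1,3-dipolar cycloaddition of a nitrone to an alkene.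

We are looking at one saddle point, the exo one, where the reacting atoms form a ring of five atoms. It and the minima on both sides are optimised at B3LYP-D3(BJ)/def2-SVP, in the gas phase, and every other level on our board is a single point on those geometries. That leaves us two questions. How high is the barrier at the geometry's own level, and what does the reaction energy come to? And with the structures left as they are, how far does each number differ from one level to the next?

Before any energy, we fix the setting, unless another is named: electronic energy, B3LYP-D3(BJ)/def2-SVP, the gas phase, with a barrier measured from the separated molecules. For this step the calculation finds a barrier of 18.9 kcal/mol in electronic energy above the separated molecules at B3LYP-D3(BJ)/def2-SVP in the gas phase. Beside it we write a reaction energy that comes to -14.1 kcal/mol in electronic energy between the separate, relaxed molecules of the two sides at B3LYP-D3(BJ)/def2-SVP in the gas phase.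

Now we take the other levels one name at a time. We start with the one that keeps the basis set of the geometry's own level. What does the barrier come to there? On those geometries we get a barrier of 27.5 kcal/mol in electronic energy above the separated molecules at B3LYP/def2-SVP//B3LYP-D3(BJ)/def2-SVP in the gas phase. For the two sides we note a reaction energy that comes to -5.6 kcal/mol in electronic energy between the separate, relaxed molecules of the two sides at B3LYP/def2-SVP//B3LYP-D3(BJ)/def2-SVP in the gas phase. In electronic energy in the gas phase, the change from B3LYP-D3(BJ)/def2-SVP to B3LYP/def2-SVP//B3LYP-D3(BJ)/def2-SVP raises the barrier, counted from the separated molecules, by 8.6 kcal/mol.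

Next on the board is a name with another basis set. On the same geometries the calculation has a barrier of 26.6 kcal/mol in electronic energy above the separated molecules at B3LYP/6-31G(d)//B3LYP-D3(BJ)/def2-SVP in the gas phase. The two sides stand at a reaction energy that comes to -9.0 kcal/mol in electronic energy between the separate, relaxed molecules of the two sides at B3LYP/6-31G(d)//B3LYP-D3(BJ)/def2-SVP in the gas phase. In electronic energy in the gas phase, the change from B3LYP-D3(BJ)/def2-SVP to B3LYP/6-31G(d)//B3LYP-D3(BJ)/def2-SVP raises the barrier, counted from the separated molecules, by 7.7 kcal/mol.

One name remains, and we ask the same two things of it. On those same geometries the single points yield a barrier of 24.7 kcal/mol in electronic energy above the separated molecules at B3LYP-D3(BJ)/def2-TZVP//B3LYP-D3(BJ)/def2-SVP in the gas phase. The two sides come out with a reaction energy that comes to -8.0 kcal/mol in electronic energy between the separate, relaxed molecules of the two sides at B3LYP-D3(BJ)/def2-TZVP//B3LYP-D3(BJ)/def2-SVP in the gas phase. In electronic energy in the gas phase, the change from B3LYP-D3(BJ)/def2-SVP to B3LYP-D3(BJ)/def2-TZVP//B3LYP-D3(BJ)/def2-SVP raises the barrier, counted from the separated molecules, by 5.8 kcal/mol. Outside that comparison, ωB97M-V/def2-TZVP, which benchmarks usually find more accurate, gives this step a barrier of 24.4 kcal/mol and a reaction energy of -20.6 kcal/mol on the same geometries.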